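The forecaster pictured `CC(=O)OC[C:8]1=[CH:3][CH2:7][C:4]1=O>>CC(=O)OC[C:8]([CH:3]=[CH2:7])=[C:4]=O` as a small ring eager to open.

As drawn, from left to right, this step is an electrocyclic ring opening of a cyclobutenone to a vinylketene.

I read the drawing before anything else. The reactant holds a four-membered ring. C4 is the carbonyl carbon. C7 is the methylene carbon. C8 bears the arm with the ester group. C3 is the partner of C8 in the ring double bond. I commit to the bookkeeping now. C4-C7 breaks. C3-C7 rises to a double bond. C4-C8 rises to a double bond. C8-C3 drops to a single bond. The oxygen stays on C4, so C4 ends up as the ketene carbon, joined to C8 by a double bond. The ring is gone, and C7 is the open end of a vinyl group.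

Now I follow the forecaster's line. The forecaster reasoned that the cost of the ring would push the bond to lengthen. It pictured the developing ketene taking over the electrons of the breaking bond. The forecaster judged that the arm on C8 would have only a small effect on the barrier. It expected the ester group to be too far away to take part. With only hydrogens on C7, it expected no extra help from that end. The forecaster thought the carbonyl would ease the rotation. It reasoned that the opening would give up the ring but would have to build a ketene, a high-energy group. The forecaster concluded that the transition state should lie roughly midway along the path. It pictured the breaking bond stretched past a normal single bond but short of van der Waals separation. It guessed one value for that distance and one for the barrier.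

I turn to the calculation and begin with the breaking bond. In the optimised structures I find C4-C7 at 1.56 Å at the reactant end of the path, then C4-C7 at 2.11 Å at the transition state. The forecast of 2.10 Å for C4-C7 was 0.01 Å too short, which counts as a hit.

I make sure this is a true saddle point. The structure carries a single imaginary frequency of 661i cm-1. Along the path the bonds change in one stage.

Next I want to know how far each bond has come, and I need a scale for that. The bond orders are of Wiberg's kind, in the IAO basis and the charges are IAO charges, at B3LYP-D3(BJ)/def2-SVP. At the saddle point I read a C4-C7 bond order of 0.45 at the transition state, beside a C4-C8 bond order of 1.29. The other pair shows a C3-C7 bond order of 1.36 and a C8-C3 bond order of 1.42. C4-C7 stands at 56% of its change in bond order. The blind forecast that the transition state would be central holds: the saddle point is central.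

I check the two ends of the breaking bond for charge. C4 carries a charge of 0.39 e on C4 at the reactant end of the path and a charge of 0.39 e on C4 at the transition state. C7 carries a charge of -0.30 e on C7 at the reactant end of the path and a charge of -0.37 e on C7 at the transition state.

That leaves the energy, and I fix the convention before any figure. What follows is electronic energy at ωB97M-V/def2-TZVP on geometries from B3LYP-D3(BJ)/def2-SVP in the gas phase wherever nothing else is named, with each barrier counted from the reactant at its lowest located minimum. I take the two ends of the step to begin with. For the step as drawn, the calculation has a reaction energy of -2.7 kcal/mol in electronic energy between the separate, relaxed molecules of the two sides at ωB97M-V/def2-TZVP//B3LYP-D3(BJ)/def2-SVP in the gas phase.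

Now the climb itself, across several functionals. On the geometries optimised at B3LYP-D3(BJ)/def2-SVP, the saddle point's and those of the minima on both sides, the barrier in electronic energy above the reactant at its lowest located minimum in the gas phase comes to 26.1 kcal/mol at B3LYP-D3(BJ)/def2-SVP, 26.4 kcal/mol at B3LYP-D3(BJ)/6-31G(d), 28.9 kcal/mol at M06-2X/6-311+G(d,p), 29.0 kcal/mol at PBE0-D3(BJ)/def2-SVP and 28.8 kcal/mol at ωB97M-V/def2-TZVP. The blind forecast of 28.0 kcal/mol for the barrier in electronic energy above the reactant at its lowest located minimum at ωB97M-V/def2-TZVP//B3LYP-D3(BJ)/def2-SVP in the gas phase was 0.8 kcal/mol too low, which counts as a hit.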